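Bonds to make and break, read off the drawing: `COC(=O)C[N+:4](=[CH2:2])[O-:8].c1coc([C:6]#[N:9])n1>>COC(=O)C[N:4]1[CH2:2][N:9]=[C:6](c2ncco2)[O:8]1`. The step drawn here, read from left to right, is a 1,3-dipolar cycloaddition of a nitrone to a cyano group.

Two new bonds are needed, C2-N9 and O8-C6, and nothing in the drawing breaks outright. The nitrone supplies C2, N4 and O8. N4 carries the formal plus charge and has three partners: C2 through a double bond, O8 through a single bond, and a methylene carbon that bears a methyl ester group. O8 carries the formal minus charge and has N4 as its one partner. C2 is a methylene end with two hydrogens. The other molecule is an oxazole with a cyano group on the ring carbon between the ring oxygen and the ring nitrogen. C6 is the cyano carbon and N9 the cyano nitrogen, joined by a triple bond.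

The new bond C2-N9 joins the methylene end to the cyano nitrogen, and the new bond O8-C6 joins the nitrone oxygen to the cyano carbon. C2-N4 drops to a single bond. N9-C6 is drawn as a double bond in the product. N4 and O8 carry no formal charge there. At the saddle point the reacting atoms form a ring of five atoms.

Barriers are heights above the separated molecules; every structure stays as optimised in the gas phase; a solvent model changes the energy alone; the barriers told here are electronic energies, all at B3LYP-D3(BJ)/def2-SVP. In the gas phase this step's barrier is 4.5 kcal/mol; in a conductor-like polarizable continuum model of acetonitrile it is 8.5 kcal/mol; that makes a shift of +4.0 kcal/mol. Among the steps counted for the class, 56 in all, eight of ten shifts lie from +1.6 kcal/mol to +6.2 kcal/mol, around a median of +4.1 kcal/mol; this step is one of the counted; it lies within that span. If a further step of this class is in question, the barrier in the conductor-like model of acetonitrile is estimated as the one in the gas phase plus 4.1 kcal/mol; that estimate has a margin of 2.5 kcal/mol, the farthest that the span runs from its median; the margin is on the shift alone, not on how true the continuum model is; more than half of the median shift is margin here (2.5 kcal/mol of 4.1 kcal/mol): the direction carries to a further step, the size much less so. For the step at hand, 4.5 kcal/mol plus 4.1 kcal/mol gives 8.6 kcal/mol; the calculation in the conductor-like model of acetonitrile gives 8.5 kcal/mol, so that 0.1 kcal/mol lies between the two, inside the margin; without the 4.1 kcal/mol of the rule the gap is 4.0 kcal/mol.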